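What barrier, what lengths of the forming bonds and what position of the transition state belong to the step `CC[CH:7]=[N+:3]=[N-:1].COC(=O)C[C:5]#[C:9]C>>CC[C@H:7]1[N:3]=[N:1][C:9](C)=[C:5]1CC(=O)OC`? The forecaster had the structures, the bonds that change, the level and the medium to work from. It could see no energy, no length, no bond order and no charge from the calculation.

The step drawn here, read from left to right, is a 1,3-dipolar cycloaddition of a diazo compound to an alkyne. Partner A is `CC[CH:7]=[N+:3]=[N-:1]`, which bears N1, N3 and C7, and partner B is `C[C:9]#[C:5]CC(=O)OC`, which bears C5 and C9.

The structures fix what must happen. C7 carries an ethyl group and one hydrogen, C9 carries a methyl group, and C5 carries a methylene that leads to the ester group. Two bonds form, C7-C5 and N1-C9, and they close a ring of five atoms: C7, N3, N1, C9 and C5. C7-N3 drops to a single bond. C5-C9 is drawn triple in partner B and double in the product. The formal charges on N3 and N1 are gone from the drawn product, which has C7 joined to four neighbours by single bonds.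

The forecaster reasoned that the ester group would be unable to conjugate with the triple bond. It concluded that the addition would be slow. The alkyl groups should add some cost as well. The forecaster assumed that the diazo compound and the triple bond would have to be paid for before the new sigma bonds recovered energy.

For the geometry, the forecaster reasoned that C7 would have the larger coefficient in the highest occupied orbital of partner A. It reasoned that the ester-bearing methylene would leave C5 slightly poorer in electrons. It expected C7-C5 to be the shorter forming bond and N1-C9 the longer one. The forecaster judged that new sigma bonds gained at the expense of pi bonds would make the step exothermic. It expected an early transition state with both partners largely intact.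

Now the answer, point by point. Between the complex and the ring, the path has a single stage. The optimised saddle point shows C7-C5 at 2.29 Å at the transition state. The forecast of 2.20 Å for C7-C5 came out 0.09 Å too short, which counts as a hit. The same saddle point shows N1-C9 at 2.33 Å. The forecast of 2.42 Å for N1-C9 came out 0.09 Å too long, which counts as a hit. The finished ring holds C7-C5 at 1.50 Å at the product end of the path and N1-C9 at 1.43 Å.

The position of the transition state on the path is the next question. Bond orders are Wiberg bond orders in the IAO basis and charges are IAO charges, at B3LYP-D3(BJ)/def2-SVP. The new bonds appear as C7-C5 with a bond order of 0.28 at the transition state and N1-C9 with a bond order of 0.24. Inside the partners the calculation has C7-N3 with a bond order of 1.32, C5-C9 with a bond order of 2.50 and N3-N1 with a bond order of 2.27. C7-C5 has covered 28% of the way to its product bond order, and N1-C9 has covered 22% of the way to its product bond order. The two forming bonds have made 25% of their change in bond order on average. The blind forecast that the transition state would be early holds: the transition state is early.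

Next comes the charge on each partner. Partner A has given up 0.10 e of charge at the transition state, and partner B has taken up 0.10 e of charge at the transition state. Then the frontier orbitals. Partner A has the HOMO of partner A at -5.7 eV at B3LYP-D3(BJ)/def2-SVP and the LUMO of partner A at -1.2 eV at B3LYP-D3(BJ)/def2-SVP. Partner B has the HOMO of partner B at -6.9 eV at B3LYP-D3(BJ)/def2-SVP and the LUMO of partner B at 0.1 eV at B3LYP-D3(BJ)/def2-SVP. The gap from the HOMO of partner A to the LUMO of partner B at B3LYP-D3(BJ)/def2-SVP, 5.8 eV, and the gap from the HOMO of partner B to the LUMO of partner A at B3LYP-D3(BJ)/def2-SVP, 5.7 eV, are about the same.

Energy comes at the end. Unless something else is named, barriers are counted from the complex of the two partners and given in electronic energy, in the gas phase, at ωB97M-V/def2-TZVP//B3LYP-D3(BJ)/def2-SVP. The cost splits into what each partner pays to take its transition-state shape and what the two gain by interacting. The 15.7 kcal/mol of electronic energy to distort partner A, the 12.7 kcal/mol of electronic energy to distort partner B and the electronic interaction energy of -18.7 kcal/mol between them add up to the barrier of 9.7 kcal/mol in electronic energy above the separated molecules at B3LYP-D3(BJ)/def2-SVP in the gas phase. The whole step comes with a reaction energy that comes to -55.4 kcal/mol between the minima at the two ends of the path, in electronic energy at ωB97M-V/def2-TZVP//B3LYP-D3(BJ)/def2-SVP in the gas phase. The height that the question asks for is a 19.6 kcal/mol barrier above the complex of the two partners, in electronic energy at ωB97M-V/def2-TZVP//B3LYP-D3(BJ)/def2-SVP in the gas phase. The blind forecast of 21.0 kcal/mol for the barrier in electronic energy above the complex of the two partners at ωB97M-V/def2-TZVP//B3LYP-D3(BJ)/def2-SVP in the gas phase came out 1.4 kcal/mol too high, which counts as a hit.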